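Look first at what sits on the reacting atoms. In `C=CC[N+:3](=[CH2:6])[O-:9]` the nitrogen N3 carries an allyl group, a formal positive charge and a double bond to the methylene carbon C6, while O9 bears the negative charge. In `C1CC1[CH:8]=[CH2:5]` the alkene carbon C5 is a bare methylene end and C8 holds the cyclopropyl ring. What has to happen to reach `C=CC[N:3]1[CH2:6][CH2:5][C@@H:8](C2CC2)[O:9]1`? C6-C5 forms and O9-C8 forms. C6-N3 drops to a single bond, and C5-C8 drops to a single bond. At the transition state the reacting atoms make a ring of five, in the endo arrangement.

How high would you put the climb with no computer at hand? The forecaster reasoned that nothing hinders the carbon end of this nitrone, and it reasoned that this should make a fairly reactive partner. The forecaster thought the cyclopropyl group would give the alkene only weak electronic help. It reasoned that the endo approach would bring the cyclopropyl group near the allyl group, so the barrier should lie somewhat over the usual minimum for additions of this kind. The forecaster argued that trading two pi bonds for two sigma bonds should release a good deal of energy.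

Now you need a convention: barriers are counted from the separated molecules; unless something else is named they are given in electronic energy, in the gas phase, at ωB97M-V/def2-TZVP//B3LYP-D3(BJ)/def2-SVP. For this saddle point the calculation finds a barrier in electronic energy above the separated molecules at ωB97M-V/def2-TZVP//B3LYP-D3(BJ)/def2-SVP in the gas phase that comes to 12.8 kcal/mol. On the height of the climb, the blind forecast of 15.0 kcal/mol for the barrier in electronic energy above the separated molecules at ωB97M-V/def2-TZVP//B3LYP-D3(BJ)/def2-SVP in the gas phase lies 2.2 kcal/mol over the calculated value. The far side of the path shows a reaction energy of -35.7 kcal/mol in electronic energy between the separate, relaxed molecules of the two sides at ωB97M-V/def2-TZVP//B3LYP-D3(BJ)/def2-SVP in the gas phase. The blind forecast of -31.0 kcal/mol for the reaction energy in electronic energy between the separate, relaxed molecules of the two sides at ωB97M-V/def2-TZVP//B3LYP-D3(BJ)/def2-SVP in the gas phase lies 4.7 kcal/mol over the calculated value.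

From where else can you count? The two partners form a complex, and from there you get a barrier in electronic energy above the complex of the two partners at ωB97M-V/def2-TZVP//B3LYP-D3(BJ)/def2-SVP in the gas phase that comes to 18.6 kcal/mol. At the geometry's own level, counted from the complex of the two partners the barrier in electronic energy at B3LYP-D3(BJ)/def2-SVP in the gas phase is 8.0 kcal/mol higher than counted from the separated molecules. One caution: in a basis of this size each partner borrows the other's basis functions once the two are close, which lowers the complex and the transition state by a few kcal/mol against the separated molecules (basis-set superposition).

What do other levels make of the same geometries? You find that with the saddle point and the minima on both sides kept as optimised at B3LYP-D3(BJ)/def2-SVP, the barrier in electronic energy above the separated molecules in the gas phase comes to 7.4 kcal/mol at B3LYP-D3(BJ)/def2-SVP, 6.1 kcal/mol at PBE0-D3(BJ)/def2-SVP, 10.2 kcal/mol at PBE0-D3(BJ)/def2-TZVP and 12.8 kcal/mol at ωB97M-V/def2-TZVP. Keeping the basis, in electronic energy in the gas phase, the change from B3LYP-D3(BJ)/def2-SVP to PBE0-D3(BJ)/def2-SVP//B3LYP-D3(BJ)/def2-SVP lowers the barrier, counted from the separated molecules, by 1.2 kcal/mol. With the other basis, in electronic energy in the gas phase, the change from B3LYP-D3(BJ)/def2-SVP to PBE0-D3(BJ)/def2-TZVP//B3LYP-D3(BJ)/def2-SVP raises the barrier, counted from the separated molecules, by 2.8 kcal/mol.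

And a surrounding medium? For toluene, going from the gas phase to the SMD (solvation model based on density) continuum model of toluene at B3LYP-D3(BJ)/def2-SVP, in electronic energy, raises the barrier, counted from the separated molecules, by 1.7 kcal/mol. For acetonitrile, going from the gas phase to the SMD (solvation model based on density) continuum model of acetonitrile at B3LYP-D3(BJ)/def2-SVP, in electronic energy, raises the barrier, counted from the separated molecules, by 2.7 kcal/mol.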